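`C=C[C:1]#[N+:9][O-:6].C=CCN1C(=O)[CH:7]=[CH:5]C1=O`
`C=C[C:1]#[N+:9][O-:6].O=C1C=CC(=O)N1C[CH:8]=[CH2:2]`

The nitrile oxide `C=C[C:1]#[N+:9][O-:6]` carries a vinyl group on C1, the carbon end of its dipole. C1 is bonded to N9, and N9 to the terminal oxygen O6; N9 bears the formal positive charge and O6 the formal negative one. Its partner `C=CCN1C(=O)C=CC1=O` offers two carbon-carbon double bonds. One lies inside the five-membered imide ring, where C5 and C7 each bear one hydrogen and each stand next to a carbonyl group. The other belongs to the allyl group on the ring nitrogen: C8 bears the methylene link to that nitrogen, and C2 is a terminal methylene with no substituent. The dipole can add across either double bond, and across the allyl group in either sense, which gives three paths.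

Path 3 joins the dipole to the ring double bond: C1-C7 and O6-C5 form, and C7-C5 drops to a single bond. Its product is `C=CCN1C(=O)[C@H:7]2[C:1](C=C)=[N:9][O:6][C@H:5]2C1=O`. Path 1 joins the dipole to the allyl group with its carbon end on the terminus: C1-C2 and O6-C8 form, and C2-C8 drops to a single bond. Its product, `C=C[C:1]1=[N:9][O:6][C@@H:8](CN2C(=O)C=CC2=O)[CH2:2]1`, keeps the ring double bond. Path 2 reverses that sense: C1-C8 and O6-C2 form, and C8-C2 drops to a single bond. Its product is `C=C[C:1]1=[N:9][O:6][CH2:2][C@H:8]1CN1C(=O)C=CC1=O`. C1-N9 is a triple bond as drawn in the dipole and a double bond as drawn in each product. On each path the reacting atoms form a ring of five atoms at the transition state.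

For the allyl group, the forecaster reasoned that the oxygen end of the dipole should prefer the substituted C8 and that the carbon end should prefer the free terminus C2. It reasoned that the largest orbital coefficient of that double bond would sit on the terminus. Path 1 would then be relaxed and well matched. Path 2 would set the dipole carbon on C8 and push the imidomethyl group against the vinyl group on C1, and that mismatch should raise its barrier clearly above that of path 1. The forecaster thought that the ring double bond would be very poor in electrons and that it would gain a large stabilizing interaction with the filled orbitals of the dipole. The ring would also lower the cost of pyramidalizing C5 and C7. A cis-disubstituted alkene would normally pay a penalty, but the forecaster argued that the tied-back substituents would let the electronic activation outweigh it. The forecaster expected that path 3 would have the lowest barrier, with path 1 next and path 2 the highest.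

What follows is electronic energy at ωB97M-V/def2-TZVP on geometries from B3LYP-D3(BJ)/def2-SVP in the gas phase wherever nothing else is named, with each barrier counted from the separated molecules. On the barriers, the blind forecast that the barriers would rise in the order path 3, path 1 and path 2 holds: in rising order of the barrier in electronic energy above the separated molecules at ωB97M-V/def2-TZVP//B3LYP-D3(BJ)/def2-SVP in the gas phase: path 3, 7.2 kcal/mol; path 1, 10.5 kcal/mol; path 2, 12.6 kcal/mol.

The geometries of the saddle points come next, and by bond order is meant the Wiberg bond order in the IAO basis, at B3LYP-D3(BJ)/def2-SVP. The saddle point over the ring double bond has C1-C7 at 2.19 Å and O6-C5 at 2.27 Å at the transition state of path 3. There, C1-C7 stands at 31% of its change in bond order, and O6-C5 stands at 24% of its change in bond order. With the dipole carbon on the allyl terminus, the saddle point has C1-C2 at 2.17 Å and O6-C8 at 2.41 Å at the transition state of path 1. Here, C1-C2 stands at 31% of its change in bond order, and O6-C8 stands at 22% of its change in bond order. With the dipole carbon on C8, the saddle point has C1-C8 at 2.21 Å and O6-C2 at 2.29 Å at the transition state of path 2. In this structure, C1-C8 stands at 31% of its change in bond order, and O6-C2 stands at 26% of its change in bond order. The transition state is early in all three paths.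

All three paths start from the same two molecules and end in isomeric products. In rising order of the reaction energy in electronic energy between the separate, relaxed molecules of the two sides at ωB97M-V/def2-TZVP//B3LYP-D3(BJ)/def2-SVP in the gas phase: path 1, -54.2 kcal/mol; path 2, -51.8 kcal/mol, and path 3, -50.9 kcal/mol, about the same.

Now the two paths set side by side. Path 3 is favoured over path 1, of the paths computed, and the barrier in electronic energy above the separated molecules at ωB97M-V/def2-TZVP//B3LYP-D3(BJ)/def2-SVP in the gas phase of path 1 lies 3.3 kcal/mol above that of path 3. Path 2 stands beside them: the barrier in electronic energy above the separated molecules at ωB97M-V/def2-TZVP//B3LYP-D3(BJ)/def2-SVP in the gas phase of path 3 lies 5.4 kcal/mol below that of path 2.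

The same saddle points can also be read at the level of the geometries themselves. For the ring double bond the calculation gives a barrier on path 3 of 1.3 kcal/mol in electronic energy above the separated molecules at B3LYP-D3(BJ)/def2-SVP in the gas phase. The allyl terminus comes with a barrier on path 1 of 5.1 kcal/mol in electronic energy above the separated molecules at B3LYP-D3(BJ)/def2-SVP in the gas phase. The reversed addition to the allyl group comes with a barrier on path 2 of 7.5 kcal/mol in electronic energy above the separated molecules at B3LYP-D3(BJ)/def2-SVP in the gas phase.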